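`COc1ccc([C:6](=O)[O:7]/[C:4](C)=[N:1]/C)cc1>>COc1ccc([C:6](=O)[N:1](C)[C:4](C)=[O:7])cc1`

`C/[N:1]=[C:4](\C)[O:7][C:6](=O)C1CC1>>C[N:1]([C:4](C)=[O:7])[C:6](=O)C1CC1`

Read from left to right, both reactions drawn here are of one class: each is a Mumm rearrangement.

The 4-methoxyphenyl member and the cyclopropyl member differ in a single group, the one bonded to the carbonyl carbon C6. The remaining atoms of the two reactants are the same. In each reactant, C4 bears a methyl group and is joined by a double bond to N1 and by a single bond to O7. N1 bears a methyl group of its own. O7 links C4 to C6, and C6 also carries a carbonyl oxygen, drawn alike on both sides of the reaction. In both reactions the N1-C6 bond forms and the O7-C6 bond breaks, which passes the acyl unit on C6 from oxygen to nitrogen. In the same step, C4-O7 rises to a double bond and C4-N1 drops to a single bond. The changed group sits directly on C6, an atom that gains one bond and loses another. The 4-methoxyphenyl group is a six-membered carbon ring with a methoxy group para to its point of attachment, and the cyclopropyl group is a three-membered carbon ring. Each product is an imide: N1 carries its methyl group, the acetyl unit built from C4 and O7, and the acyl unit built on C6.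

Which barrier is the lower is said only for gaps over 1.0 kcal/mol; both members' barriers are counted from the reactant at its lowest located minimum; every barrier below is an electronic energy at B3LYP-D3(BJ)/def2-SVP; each structure is the one optimised in the gas phase, and the solvent model is laid on it by a single point.

For the 4-methoxyphenyl member the barrier in the gas phase is 21.9 kcal/mol, for the cyclopropyl member it is 19.5 kcal/mol: the cyclopropyl member has the lower one, by 2.4 kcal/mol.

In a conductor-like polarizable continuum model of toluene, the 4-methoxyphenyl member has a barrier of 21.1 kcal/mol and the cyclopropyl member one of 18.7 kcal/mol: the two lie 2.4 kcal/mol apart, and the cyclopropyl member has the lower barrier.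

The barriers move by -0.8 kcal/mol for the 4-methoxyphenyl member and by -0.8 kcal/mol for the cyclopropyl member between the gas phase and the conductor-like model of toluene; the gap, the cyclopropyl member's barrier less the 4-methoxyphenyl member's, stays at -2.4 kcal/mol: no move, to the tenth.

Among 136 counted pairs that 109 reactions of the class form, a barrier's move has a median size of 0.3 kcal/mol, a gap's move one of 0.3 kcal/mol, and eight of ten gaps move by no more than 0.5 kcal/mol; among the 70 pairs with a called gap in the gas phase the order is the same in the conductor-like model of toluene for 61, the other way round for none and too close to call for 9; this pair is among those counted.

Where a further pair of the class comes in, the gap in the conductor-like model of toluene is usually found within 0.5 kcal/mol of the gap in the gas phase; against a gap's 0.3 kcal/mol, a barrier's own median move is 0.3 kcal/mol: no more; the 0.5 kcal/mol comes from the spread of the gaps' moves and holds nothing of the error of the continuum model.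

For this pair the gap's move is 0.0 kcal/mol: within the 0.5 kcal/mol of eight in ten; the cyclopropyl member has the lower barrier in the gas phase and in the conductor-like model of toluene alike: the order holds.

How often such an estimate holds was counted on some computed cases of the class; for further cases it may hold less often.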